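`[CH2:6]=[N+:2]=[N-:8].Fc1cc(F)cc([C:3]#[CH:4])c1>>Fc1cc(F)cc([C:3]2=[CH:4][N:8]=[N:2][CH2:6]2)c1`

`[CH2:6]=[N+:2]=[N-:8].c1coc([C:3]#[CH:4])n1>>c1coc([C:3]2=[CH:4][N:8]=[N:2][CH2:6]2)n1`

One class holds both reactions shown: taken from left to right as drawn, either one is a 1,3-dipolar cycloaddition of a diazo compound to an alkyne.

One group is swapped between these two reactions: the 3,5-difluorophenyl member carries a 3,5-difluorophenyl group on C3, and the oxazol-2-yl member carries an oxazol-2-yl group there. On the left-hand side of each reaction stand two molecules: diazomethane, with its C6-N2 double bond, a plus charge on N2 and a minus charge on N8; and a terminal alkyne, with its C3-C4 triple bond. On the right-hand side stands one molecule, built around a five-membered ring of C3, C4, N8, N2 and C6. Two bonds are new in both members: C6-C3 and N8-C4. C6-N2 drops to a single bond. C3-C4 is a double bond on the right-hand side, where the left-hand side has a triple bond. The formal charges on N2 and N8 are gone, and no bond between two atoms is lost outright. The swapped group is bonded directly to C3, an atom whose bonds change, on both sides: an alkyne carbon on the left-hand side, a ring carbon on the right-hand side.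

The four reaction energies are electronic energies, computed at B3LYP-D3(BJ)/def2-SVP; two reaction energies within 1.0 kcal/mol of each other are too close to call; otherwise the more negative one is named as the lower; in the solvent model no structure is relaxed again: reactants and products stand as optimised in the gas phase; a reaction energy is, for both members, the difference between the separate, relaxed molecules of the two sides, left-hand side subtracted from right-hand side. Taken in the gas phase, the reaction energy is -55.1 kcal/mol in the 3,5-difluorophenyl member's case and -60.2 kcal/mol in the oxazol-2-yl member's; the two differ by 5.1 kcal/mol, with the oxazol-2-yl member the lower. For the reaction energy in a conductor-like polarizable continuum model of toluene the calculation returns -56.5 kcal/mol for the 3,5-difluorophenyl member and -60.6 kcal/mol for the oxazol-2-yl member, so that the oxazol-2-yl member lies 4.1 kcal/mol lower. The oxazol-2-yl member's reaction energy less the 3,5-difluorophenyl member's equals the energy of an exchange on paper, in which the oxazol-2-yl member's reaction runs forwards and the 3,5-difluorophenyl member's backwards. From the gas phase to the conductor-like model of toluene, -1.4 kcal/mol is the shift of the 3,5-difluorophenyl member's reaction energy and -0.4 kcal/mol that of the oxazol-2-yl member's; the difference was -5.1 kcal/mol and becomes -4.1 kcal/mol: a change of 1.0 kcal/mol. For 329 pairs from 315 reactions of the class, the median sizes are 0.5 kcal/mol for the shift of a reaction energy and 0.3 kcal/mol for the change of a difference; in eight pairs out of ten the change stays at 0.8 kcal/mol or less; a lower member can be named in the gas phase in 261 pairs: in the conductor-like model of toluene the same member is lower in 241, the other in none, and the call is too close in 20; that count includes this pair. Looking ahead to the next pair of this class, the difference in the gas phase is kept as the estimate in the conductor-like model of toluene, with 0.8 kcal/mol either way covering eight cases out of ten; the lower member stays the lower in 241 of 261 pairs that can be ranked; the 0.3 kcal/mol of a difference compares with 0.5 kcal/mol for a reaction energy on its own: larger, though not double; whether the continuum model is right in itself, these counts do not say. The rule, applied to this pair, misses by 1.0 kcal/mol, outside the 0.8 kcal/mol allowed; in the gas phase as in the conductor-like model of toluene, the lower reaction energy belongs to the oxazol-2-yl member.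

How often such an estimate holds was counted on some computed cases of the class; for further cases it may hold less often.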